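Faced with the step `FC(F)(F)/[C:4]([CH:2]=[CH2:6])=[CH:7]\COC/[CH:8]=[CH:3]/F>>FC(F)(F)[C:4]1=[CH:2][CH2:6][C@@H:3](F)[C@@H:8]2COC[C@@H:7]12`, the forecaster thought that a short tether would have to do the work of bringing the two reacting parts together. The step drawn here, read from left to right, is an intramolecular Diels-Alder reaction.

The labels can be read along the reactant chain. C6 is joined to C2 by a double bond, C2 is joined to C4 by a single bond, and C4 is joined to C7 by a double bond. C4 carries the trifluoromethyl group. A further double bond lies between C8 and C3, and C3 carries the fluorine. C7 and C8 are linked through a methylene group, an oxygen and a second methylene group, a tether of three atoms. Two bonds form in the drawn step, C6-C3 and C7-C8. C2-C4 rises to a double bond, while C6-C2, C4-C7 and C3-C8 each drops to a single bond. The product `F[C@@H]1CC=C(C(F)(F)F)[C@@H]2COC[C@@H]12` holds a five-membered ring with one oxygen, fused to a six-membered ring of carbons.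

The forecaster reasoned that the trifluoromethyl group would pull electron density out of the four-carbon unit. It judged that the lone fluorine would neither donate nor withdraw strongly enough to create a complementary push and pull. The pairing should therefore be poor, and polarization should give the step little help. The forecaster expected a barrier above that of a well-matched bimolecular case, tempered by the intramolecular setting. Turning to the geometry, the forecaster expected the two new bonds to differ in length. C7-C8 should be the shorter one, since both of its carbons should be unencumbered and the short tether should hold them close. The forecaster reasoned that C6-C3 would remain longer at the fluorine-bearing carbon, which it thought electronically reluctant. Both distances should stay well above their product values and the four-carbon unit should be only partly flattened, so the forecaster concluded that the transition state would be central.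

The energies come next. Throughout, energies are given in electronic energy at ωB97M-V/def2-TZVP//B3LYP-D3(BJ)/def2-SVP in the gas phase and a barrier is counted from the minimum at the reactant end of the path, unless something else is named. For the climb to the saddle point, the calculation gives a 24.1 kcal/mol barrier at ωB97M-V/def2-TZVP//B3LYP-D3(BJ)/def2-SVP in the gas phase, in electronic energy, above the minimum at the reactant end of the path. The blind forecast of 26.0 kcal/mol for the barrier in electronic energy above the minimum at the reactant end of the path at ωB97M-V/def2-TZVP//B3LYP-D3(BJ)/def2-SVP in the gas phase lies 1.9 kcal/mol over the calculated value and counts as a hit. The path has a single stage. The step as a whole carries a -45.8 kcal/mol reaction energy at ωB97M-V/def2-TZVP//B3LYP-D3(BJ)/def2-SVP in the gas phase, in electronic energy, between the minima at the two ends of the path.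

The saddle point, with its trans ring fusion, has a single imaginary frequency of 469i cm-1. Of the stretching of the two forming bonds in the imaginary mode, C6-C3 makes up 59%. Its optimised structure has a C7-C8 distance of 2.16 Å at the transition state. The forecast of 2.18 Å for C7-C8 is 0.02 Å longer than the calculated value and counts as a hit. At the fluorine-bearing carbon, the computed geometry shows a C6-C3 distance of 2.36 Å. The forecast of 2.38 Å for C6-C3 is 0.02 Å longer than the calculated value and counts as a hit. C7-C8 at the transition state, 2.16 Å, is shorter than C6-C3, 2.36 Å. The closed product has a C6-C3 distance of 1.53 Å at the product end of the path and a C7-C8 distance of 1.53 Å.

To follow the bonds along the path, note that bond orders are Wiberg bond orders in the IAO basis and charges are IAO charges, at B3LYP-D3(BJ)/def2-SVP. The bond order of C6-C3 at the transition state, 0.31, and that of C7-C8, 0.35, are about the same. Among the bonds of the reactant framework, the saddle point has a bond order of 1.32 for C2-C4 at the transition state and a bond order of 1.57 for C6-C2. Next come a bond order of 1.44 for C4-C7 and a bond order of 1.49 for C3-C8. C6-C3 stands at 31% of its change in bond order, and C7-C8 stands at 36% of its change in bond order. On average the two forming bonds stand at 33% of their change in bond order. On the position of the saddle point along the path: the blind forecast that the transition state would be central does not hold: the saddle point is early.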